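The ring of atoms in which the bonds change can be read from the reaction `c1csc(/[CH:6]=[CH:7]/[CH:1]=[CH2:8])c1.CCOC(=O)[C:5]#[CH:4]>>CCOC(=O)[C:5]1=[CH:4][CH2:8][CH:1]=[CH:7][C@H:6]1c1cccs1`. At the saddle point the reacting atoms form a ring of six atoms: C6, C7, C1 and C8 from the chain that carries the thiophene ring, and C4 and C5 from the alkyne. C6 carries the thiophene ring and C5 the ester group.

Which bonds have to change on the way to the product? C8-C4 and C6-C5 are the two new bonds. C1-C7 rises to a double bond, while C8-C1 and C7-C6 drop to a single bond. C4 and C5, joined by a triple bond in the alkyne, are joined by a double bond in the product.

What kind of step is this? As drawn, from left to right, this step is a Diels-Alder reaction with an alkyne as the dienophile. Turning an acyl group about its bond to the alkyne carbon can give more than one saddle point, and only one of them is given here, so its barrier is not shown to be the lowest; in a check of twelve reactions of ester and ketone alkynes (b3lyp-d3bj with def2-svp, three starts each, one group turned) two or three were found, the next about as high as the lowest on ten.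

Where do the structures come from? The saddle point and the minima on both sides were optimised at B3LYP-D3(BJ)/def2-SVP, and every other level here is a single point on those geometries. Energies are given in electronic energy at B3LYP-D3(BJ)/def2-SVP in the gas phase and a barrier is counted from the separated molecules, unless something else is named. How high is the barrier at the geometry's own level? The calculation arrives at a barrier that comes to 6.5 kcal/mol in electronic energy above the separated molecules at B3LYP-D3(BJ)/def2-SVP in the gas phase.

Two questions stay open for this one saddle point. What barrier does each further level give, and how far does each stand from the value just given?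

Take a different functional on the same basis set. On those geometries this pairing yields a barrier that comes to 5.5 kcal/mol in electronic energy above the separated molecules at PBE0-D3(BJ)/def2-SVP//B3LYP-D3(BJ)/def2-SVP in the gas phase. What happens with this functional on a different basis set? On the same geometries this pairing yields a barrier that comes to 8.5 kcal/mol in electronic energy above the separated molecules at PBE0-D3(BJ)/def2-TZVP//B3LYP-D3(BJ)/def2-SVP in the gas phase. A third functional, back on the opening basis set, brings a barrier that comes to 11.8 kcal/mol in electronic energy above the separated molecules at ωB97X-D/def2-SVP//B3LYP-D3(BJ)/def2-SVP in the gas phase.

What of the step as a whole, from the two separate molecules to the product? The calculation has a reaction energy of -67.1 kcal/mol in electronic energy between the separate, relaxed molecules of the two sides at B3LYP-D3(BJ)/def2-SVP in the gas phase. On the same geometries, in the same order, the next two levels show a reaction energy of -77.5 kcal/mol in electronic energy between the separate, relaxed molecules of the two sides at PBE0-D3(BJ)/def2-SVP//B3LYP-D3(BJ)/def2-SVP in the gas phase and a reaction energy of -69.6 kcal/mol in electronic energy between the separate, relaxed molecules of the two sides at PBE0-D3(BJ)/def2-TZVP//B3LYP-D3(BJ)/def2-SVP in the gas phase. The third functional brings a reaction energy of -74.8 kcal/mol in electronic energy between the separate, relaxed molecules of the two sides at ωB97X-D/def2-SVP//B3LYP-D3(BJ)/def2-SVP in the gas phase.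

That leaves the second question, the distance of each barrier from the geometry's own level. With the basis set kept, in electronic energy in the gas phase, the change from B3LYP-D3(BJ)/def2-SVP to PBE0-D3(BJ)/def2-SVP//B3LYP-D3(BJ)/def2-SVP moves the barrier, counted from the separated molecules, by 1.0 kcal/mol: the two values count as about the same. With the basis set changed as well, in electronic energy in the gas phase, the change from B3LYP-D3(BJ)/def2-SVP to PBE0-D3(BJ)/def2-TZVP//B3LYP-D3(BJ)/def2-SVP raises the barrier, counted from the separated molecules, by 2.0 kcal/mol. For the third functional, in electronic energy in the gas phase, the change from B3LYP-D3(BJ)/def2-SVP to ωB97X-D/def2-SVP//B3LYP-D3(BJ)/def2-SVP raises the barrier, counted from the separated molecules, by 5.3 kcal/mol.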